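In `Cl/[CH:5]=[CH:9]/[CH:7]=[CH2:4].CS(=O)(=O)[C:6]#[C:3]c1ccccc1>>CS(=O)(=O)[C:6]1=[C:3](c2ccccc2)[C@H:5](Cl)[CH:9]=[CH:7][CH2:4]1`, the chlorine atom sits on C5, one end of the diene, and the other end, C4, is a methylene end. C5 is joined to C9 by a double bond, C9 to C7 by a single bond, and C7 to C4 by a double bond. On the alkyne, C6 bears the methylsulfonyl group and C3 bears the phenyl group. As drawn, C4-C6 and C5-C3 are the two bonds that form: the chlorine-bearing carbon becomes joined to the phenyl-bearing carbon, and the methylene end to the sulfonyl-bearing carbon. C7-C9 rises to a double bond. C4-C7 drops to a single bond, and C9-C5 drops to a single bond. The six-membered ring of the product `CS(=O)(=O)[C:6]1=[C:3](c2ccccc2)[C@H:5](Cl)[CH:9]=[CH:7][CH2:4]1` has its double bonds at C7-C9 and C6-C3.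

As drawn, from left to right, this step is a Diels-Alder reaction with an alkyne as the dienophile. A second start with the sulfonyl group turned by a quarter turn about its bond to the alkyne carbon led to another saddle point, higher in electronic energy (b3lyp-d3bj with def2-svp), so the saddle point given here is the lower of the two found, and its barrier is not shown to be the lowest.

At the saddle point, the reacting atoms form a ring of six atoms. This saddle point and the minima on both sides were optimised at B3LYP-D3(BJ)/def2-SVP, and every other level named here is a single point on those geometries. How high does the saddle point lie above the separated molecules, and how far does that number differ from level to level? What reaction energy belongs to the step at each level? What follows is electronic energy at B3LYP-D3(BJ)/def2-SVP in the gas phase, with each barrier counted from the separated molecules, wherever nothing else is named.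

Varying the basis set alone yields the opening pair of shifts. From B3LYP-D3(BJ)/def2-SVP to B3LYP-D3(BJ)/6-31G(d)//B3LYP-D3(BJ)/def2-SVP the barrier, counted from the separated molecules, rises by 1.5 kcal/mol; both barriers are in electronic energy in the gas phase. From B3LYP-D3(BJ)/def2-SVP to B3LYP-D3(BJ)/def2-TZVP//B3LYP-D3(BJ)/def2-SVP the barrier, counted from the separated molecules, rises by 5.4 kcal/mol; both barriers are in electronic energy in the gas phase. The next level changes the functional alone, and from B3LYP-D3(BJ)/def2-SVP to PBE0-D3(BJ)/def2-SVP//B3LYP-D3(BJ)/def2-SVP the barrier, counted from the separated molecules, moves by 0.6 kcal/mol: the two values count as about the same; both barriers are in electronic energy in the gas phase. Then, from B3LYP-D3(BJ)/def2-SVP to PBE0-D3(BJ)/def2-TZVP//B3LYP-D3(BJ)/def2-SVP the barrier, counted from the separated molecules, rises by 4.0 kcal/mol; both barriers are in electronic energy in the gas phase. For the last of the levels, from B3LYP-D3(BJ)/def2-SVP to ωB97M-V/def2-TZVP//B3LYP-D3(BJ)/def2-SVP the barrier, counted from the separated molecules, rises by 9.8 kcal/mol; both barriers are in electronic energy in the gas phase. Taken level by level, on the geometries optimised at B3LYP-D3(BJ)/def2-SVP, the saddle point's and those of the minima on both sides, the barrier in electronic energy above the separated molecules in the gas phase comes to 4.1 kcal/mol at B3LYP-D3(BJ)/def2-SVP, 5.6 kcal/mol at B3LYP-D3(BJ)/6-31G(d), 9.5 kcal/mol at B3LYP-D3(BJ)/def2-TZVP, 3.5 kcal/mol at PBE0-D3(BJ)/def2-SVP, 8.1 kcal/mol at PBE0-D3(BJ)/def2-TZVP and 13.9 kcal/mol at ωB97M-V/def2-TZVP.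

The remaining question concerns the whole step, from the two reactants to the ring. The step to `CS(=O)(=O)C1=C(c2ccccc2)[C@H](Cl)C=CC1` comes with a reaction energy of -71.7 kcal/mol at B3LYP-D3(BJ)/def2-SVP in the gas phase, in electronic energy, between the separate, relaxed molecules of the two sides. Next stands a reaction energy of -69.7 kcal/mol at B3LYP-D3(BJ)/6-31G(d)//B3LYP-D3(BJ)/def2-SVP in the gas phase, in electronic energy, between the separate, relaxed molecules of the two sides. Beside these stands a reaction energy of -59.7 kcal/mol at B3LYP-D3(BJ)/def2-TZVP//B3LYP-D3(BJ)/def2-SVP in the gas phase, in electronic energy, between the separate, relaxed molecules of the two sides. The series continues with a reaction energy of -79.8 kcal/mol at PBE0-D3(BJ)/def2-SVP//B3LYP-D3(BJ)/def2-SVP in the gas phase, in electronic energy, between the separate, relaxed molecules of the two sides. Then comes a reaction energy of -68.8 kcal/mol at PBE0-D3(BJ)/def2-TZVP//B3LYP-D3(BJ)/def2-SVP in the gas phase, in electronic energy, between the separate, relaxed molecules of the two sides. The closing entry is a reaction energy of -65.5 kcal/mol at ωB97M-V/def2-TZVP//B3LYP-D3(BJ)/def2-SVP in the gas phase, in electronic energy, between the separate, relaxed molecules of the two sides.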